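The question: how far along its path does the saddle point of the step `C[C@:9]1([CH:2]=O)[CH:4]=[CH:5][CH:1]=[C:6]1c1ccc(Cl)cc1>>C[C:9]1=[C:6](c2ccc(Cl)cc2)[CH:1]=[CH:5][C@@H:4]1[CH:2]=O` lie, how does that go with the reaction energy, and does this step go with its class?

In the reactant, C9 is a saturated ring carbon that bears a methyl group and a formyl group, and C2 is the carbon of that formyl group. The two ring neighbours of C9 are C4 and C6. C6 bears a para-chlorophenyl group, with the chlorine para to the bond that joins the phenyl ring to C6. C4, C5 and C1 each bear one hydrogen. C4 is double-bonded to C5, C1 is double-bonded to C6, and C5-C1 is the single bond that joins these two double bonds. The reactant is a cyclopentadiene with a ring of five carbon atoms, and C9 is its stereocentre.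

In the product, the same five ring carbons stand in the same order. The formyl group stands on C4, which keeps its hydrogen and is now the saturated ring carbon and the stereocentre. C9 keeps the methyl group and is double-bonded to C6, which keeps the para-chlorophenyl group. C1 is double-bonded to C5. C2 keeps its hydrogen and its oxygen in both structures.

The step drawn here, read from left to right, is a [1,5]-sigmatropic shift of an acyl group around a cyclopentadiene ring.

The acyl group in this step is the formyl group, and C2 is the atom that changes its partner in the ring. C2-C4 forms and C2-C9 breaks, so the formyl carbon passes from C9 to the neighbouring ring carbon C4. That gives one bond that forms and one that breaks. The other four changes lie within the ring. C9-C6 rises to a double bond, and C5-C1 rises to a double bond. C4-C5 drops to a single bond, and C1-C6 drops to a single bond. All six changes belong to the same step. At the atom that C2 leaves, the methyl group stays in place, and the ring neighbour C6 carries the para-chlorophenyl group. The atom that receives C2 carries one hydrogen besides its two ring bonds.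

Energies are electronic, at B3LYP-D3(BJ)/def2-SVP in the gas phase, counted from the minimum at the reactant end of the path; how far a bond has come means the share made of its change in Wiberg bond order between the path's two ends.

This step's barrier is 15.3 kcal/mol and its reaction energy +1.3 kcal/mol.

The saddle point has C2-C4 at 1.84 Å (bond order 0.47) and C2-C9 at 1.85 Å (bond order 0.45).

On the mean the two forming and breaking bonds have come 50% of their way at the saddle point; the 97 steps of its class computed alike show a median of 50%, eight of ten between 48% and 52%: this step lies inside that span.

Of these steps the half with a reaction energy of -1.7 kcal/mol or under has its saddle points at a median of 49%, the other half at 50%: within a point of each other: in this class the two halves do not part; this step is of the half with the higher reaction energies.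

Three classes computed alike, in the order of their median reaction energies, each with that median and with the median of how far the bonds have come at its saddle points: a 1,3-dipolar cycloaddition of a nitrile ylide to an alkene, 168 steps: -61.8 kcal/mol, 23%; a Chapman rearrangement, 111 steps: -18.7 kcal/mol, 46%; this step's class, 97 steps: -1.7 kcal/mol, 50%.

In this step's class the bonds have come within 2 points of the class's median in eight of ten or more of the steps: so much to allow for on a next step of the class. At the more reliable ωB97M-V/def2-TZVP the median reaction energy for the 1,3-dipolar cycloaddition of a nitrile ylide to an alkene would be about -70 kcal/mol in place of -61.8 kcal/mol.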